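`[CH:5]#[N+:3][CH2-:7].NC(=O)[CH:8]=[CH2:2]`

The two reactions differ at C5 alone: it carries a hydrogen in the hydrogen member, `[CH:5]#[N+:3][CH2-:7]`, and an ethyl group in the ethyl member, `CC[C:5]#[N+:3][CH2-:7]`. Both take up the same partner, `NC(=O)[CH:8]=[CH2:2]`, whose amide group sits on C8. C7 is a methylene end bonded to N3, and C2 is the terminal carbon of the alkene. C5-C2 and C7-C8 are the two bonds that form, so the varied group stands directly on an atom that gains a bond. The products, `NC(=O)[C@@H]1CC=NC1` and `CCC1=NC[C@H](C(N)=O)C1`, each hold a five-membered ring.

The forecaster reasoned that the ethyl group would donate weakly into the reactant and slightly favour the interaction with the electron-poor alkene. It reasoned that the same group would also steady the linear reactant and dampen the electrophilic character of C5. The forecaster argued that the ethyl group would have to tilt while C5 bent towards C2. The hydrogen compound should need the least distortion to reach a bent transition state. The forecaster judged that this would outweigh the small donation. The forecaster expected the hydrogen member to have the lower barrier and guessed a size for the gap.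

What follows is electronic energy at ωB97M-V/def2-TZVP on geometries from B3LYP-D3(BJ)/def2-SVP in the gas phase wherever nothing else is named, with each barrier counted from the separated molecules. On the ordering of the two barriers, the blind forecast that the hydrogen member would have the lower barrier does not hold: the barrier in electronic energy above the separated molecules at ωB97M-V/def2-TZVP//B3LYP-D3(BJ)/def2-SVP in the gas phase for the ethyl member, -1.2 kcal/mol, is lower than that for the hydrogen member, 0.8 kcal/mol. The blind forecast of 1.2 kcal/mol for the gap by which the hydrogen member would lie below the other, both barriers taken in electronic energy above the separated molecules at ωB97M-V/def2-TZVP//B3LYP-D3(BJ)/def2-SVP in the gas phase, came out 3.2 kcal/mol too large. In the calculation, the barrier in electronic energy above the separated molecules at ωB97M-V/def2-TZVP//B3LYP-D3(BJ)/def2-SVP in the gas phase of the ethyl member lies 2.0 kcal/mol below that of the hydrogen member.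

Both members pass through a transition state in which the amide carbonyl group is s-cis to the reacting double bond. The varied group stands on C5. The bond to ask about next is C5-C2. In the optimised structures, C5-C2 at the transition state of the ethyl member, 2.35 Å, is longer than that bond at the transition state of the hydrogen member, 2.31 Å. The bond orders are of Wiberg's kind, in the IAO basis, at B3LYP-D3(BJ)/def2-SVP, and on that measure the share of its change in bond order that C5-C2 has made at the transition state of the ethyl member, 21%, is smaller than that at the transition state of the hydrogen member, 27%.

The other forming bond is C7-C8. C7-C8 at the transition state of the hydrogen member, 2.67 Å, is shorter than that bond at the transition state of the ethyl member, 2.77 Å, and the share of its change in bond order that C7-C8 has made at the transition state of the hydrogen member, 17%, and that at the transition state of the ethyl member, 13%, are about the same. Within each member, C7-C8 at the transition state of the hydrogen member, 2.67 Å, is longer than C5-C2, 2.31 Å, and C7-C8 at the transition state of the ethyl member, 2.77 Å, is longer than C5-C2, 2.35 Å. As for the position along the path, the transition state is early in both members. For the closed ring the calculation finds that the reaction energy in electronic energy between the separate, relaxed molecules of the two sides at ωB97M-V/def2-TZVP//B3LYP-D3(BJ)/def2-SVP in the gas phase for the ethyl member, -78.9 kcal/mol, is lower than that for the hydrogen member, -76.7 kcal/mol.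

Does the C7-C8 distance at the transition state go along with the barrier in this pair?

In this pair the lower barrier in electronic energy above the separated molecules at ωB97M-V/def2-TZVP//B3LYP-D3(BJ)/def2-SVP in the gas phase goes with the longer C7-C8 distance at the transition state.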